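Question: by which four routes can `[CH2:1]=[CH:8][C:2](=[CH2:6])C` and `C/[CH:5]=[CH:7]/[N+](=O)[O-]` join to a cyclohexene, and what does the calculation say about their barriers?

Answer. Two carbon-carbon bonds must be made between the methylene ends of the diene, C1 and C6, and the two alkene carbons of the nitroalkene, C5 and C7. C7 bears the nitro group and C5 bears a methyl group; in the diene, C2 bears the methyl group and is joined to C6, while C8 is joined to C1. With labels the diene reads `C[C:2]([CH:8]=[CH2:1])=[CH2:6]` and its partner `C/[CH:5]=[CH:7]/[N+](=O)[O-]`. In the two para paths the new bonds are C1-C7 and C6-C5. In the two meta paths the new bonds are C1-C5 and C6-C7. In every path C1-C8 and C2-C6 each drop to a single bond, the alkene bond between C5 and C7 does likewise, and C8-C2 rises to a double bond. Each pairing comes in an exo and an endo form, and in each of the four the reacting atoms form a ring of six atoms at the transition state. The exo para reaction is `C[C:2]([CH:8]=[CH2:1])=[CH2:6].C/[CH:5]=[CH:7]/[N+](=O)[O-]>>C[C:2]1=[CH:8][CH2:1][C@@H:7]([N+](=O)[O-])[C@H:5](C)[CH2:6]1`.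

The open questions are these. How long are the two new bonds at each saddle point? How far have they come? How high is each barrier?

Geometry comes before energy. The exo para saddle point has C1-C7 at 2.41 Å and C6-C5 at 2.11 Å at the transition state of the exo para path. In the exo meta structure, C1-C5 at the transition state of the exo meta path, 2.12 Å, is shorter than C6-C7, 2.39 Å. The endo para structure shows C1-C7 at 2.42 Å and C6-C5 at 2.13 Å at the transition state of the endo para path. For the endo meta structure, C1-C5 at the transition state of the endo meta path, 2.13 Å, is shorter than C6-C7, 2.38 Å.

How far have the bonds come? In what follows, by bond order is meant the Wiberg bond order in the IAO basis, at B3LYP-D3(BJ)/def2-SVP. On that scale, the two forming bonds have made 35% of their change in bond order on average at the transition state of the exo para path, and at the transition state of the exo para path, C6-C5 is further along than C1-C7. Turning to the endo para path, the two forming bonds have made 34% of their change in bond order on average at the transition state of the endo para path, and at the transition state of the endo para path, C1-C7 is less advanced than C6-C5. The exo meta saddle point is given a synchronicity of 0.80 at the transition state of the exo meta path, and the endo meta one a synchronicity of 0.77 at the transition state of the endo meta path. As for the position along the reaction, the transition state is early in all four paths.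

Now the heights. Throughout, energies are given in electronic energy at ωB97M-V/def2-TZVP//B3LYP-D3(BJ)/def2-SVP in the gas phase, unless something else is named, and a barrier is counted from the separated molecules. The exo para path has a 17.5 kcal/mol barrier in electronic energy above the separated molecules at ωB97M-V/def2-TZVP//B3LYP-D3(BJ)/def2-SVP in the gas phase on the exo para path. The exo meta path comes to an 18.6 kcal/mol barrier in electronic energy above the separated molecules at ωB97M-V/def2-TZVP//B3LYP-D3(BJ)/def2-SVP in the gas phase on the exo meta path. The endo para path shows a 17.2 kcal/mol barrier in electronic energy above the separated molecules at ωB97M-V/def2-TZVP//B3LYP-D3(BJ)/def2-SVP in the gas phase on the endo para path. The endo meta path has a 17.7 kcal/mol barrier in electronic energy above the separated molecules at ωB97M-V/def2-TZVP//B3LYP-D3(BJ)/def2-SVP in the gas phase on the endo meta path. Across the four, the computed values span a range of 1.4 kcal/mol between the lowest and the highest value of the barrier in electronic energy above the separated molecules at ωB97M-V/def2-TZVP//B3LYP-D3(BJ)/def2-SVP in the gas phase in the series.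

What do the products say? For the reaction energies the computed order is as follows, in rising order of the reaction energy in electronic energy between the separate, relaxed molecules of the two sides at ωB97M-V/def2-TZVP//B3LYP-D3(BJ)/def2-SVP in the gas phase: the endo meta path, -49.7 kcal/mol, and the endo para path, -49.7 kcal/mol, and the exo meta path, -49.7 kcal/mol, and the exo para path, -49.7 kcal/mol, about the same.

Side by side within the exo pair, the barrier in electronic energy above the separated molecules at ωB97M-V/def2-TZVP//B3LYP-D3(BJ)/def2-SVP in the gas phase on the exo para path, 17.5 kcal/mol, is lower than that on the exo meta path, 18.6 kcal/mol. Within the endo pair, the barrier in electronic energy above the separated molecules at ωB97M-V/def2-TZVP//B3LYP-D3(BJ)/def2-SVP in the gas phase on the endo para path, 17.2 kcal/mol, and that on the endo meta path, 17.7 kcal/mol, are about the same. Between the two para forms, the barrier in electronic energy above the separated molecules at ωB97M-V/def2-TZVP//B3LYP-D3(BJ)/def2-SVP in the gas phase of the exo para path and that of the endo para path lie 0.3 kcal/mol apart, which counts as about the same. For the verdict, the endo para path and the exo para path lie too close to name a winner.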